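Take this molecule: `[CH2:7]([C:4]#N)[C:3]([N:6]1[CH2:2]CN([C@@H]([CH2:1]1)C(=O)NCc1sccc1)c1ccc(c(Cl)c1)Cl)=[O:5]`. Start at the thiophene, step through its methylene and the secondary amide, and you land on the ring carbon beside C1. That carbon belongs to a piperazine whose other nitrogen carries a dichlorophenyl group. Go on through C1 and you reach N6, which also holds C2 and the acyl carbon C3. C3 bears O5 and C7, and C7 carries the nitrile carbon C4. The motion is a rotation about the carbon-nitrogen bond of a tertiary amide. The ring methylenes C1 and C2 sit on either side of N6. Behind both geometries and energies stands a neural network potential named OrbMol v2.

The forecaster saw the structures, the kind of step and a remark on the starting form, and no number, and took the partial double bond in C3-N6 to come from the lone pair of N6 spreading into the carbonyl at C3 and O5. Rotation broke that overlap, so the forecaster pictured a top with the acyl plane roughly perpendicular to the ring and N6 pyramidal. With nothing around the molecule to support the polar starting form, the barrier was placed lower than it would be in polar surroundings. The cyanomethyl group at C7 pulled on the carbonyl and pushed the barrier up a little, while the ring at N6, easing mild strain at the top, took some of that back. The end states were read as rotamers differing only in which ring methylene faced O5, and the forecaster judged that the crowded C1, beside the carbon bearing the carboxamide, did better facing the small oxygen, with C2 facing the cyanomethyl group. The secondary amide hydrogen perhaps reached O5 more easily there too, which left the end slightly below the start. The axis was thought to stretch toward a single bond to a pyramidal nitrogen.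

The side of O5 is held by C2 at the outset and by C1 at the finish. Gas-phase electronic energy is meant, counted from the starting minimum, where nothing else is named. The calculation shows a saddle point 20.8 kcal/mol above the start in electronic energy. The barrier is that of one starting conformer. For the barrier in electronic energy the guess was 16.5 kcal/mol, 4.3 kcal/mol too low. The step also carries a barrier of 20.4 kcal/mol in free energy (298 K, one atmosphere, Grimme's treatment of low modes). Only one of the two ways over the top was computed. The step ends 3.0 kcal/mol above its start in electronic energy. The guess for end minus start in electronic energy, -0.5 kcal/mol, was 3.5 kcal/mol too low. In free energy at 298 K, the end minus the start is 2.8 kcal/mol. The profile holds a return barrier of 17.8 kcal/mol in electronic energy.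

At the outset C3-N6 is 1.36 Å, at the top 1.43 Å, at the finish 1.36 Å. For the axis at the saddle point the guess came to 1.45 Å, 0.02 Å too long. The angle sum at N6 moves from 359° through about 340° at the top to 360°. C3-O5 goes from 1.22 Å at the outset to 1.20 Å at the top and to 1.21 Å at the finish. At the top the torsion O5-C3-N6-C2 comes to 65°; it is about -5° at the outset and about -175° at the finish. The torsion angle O5-C3-N6-C1 reads -65° at the top, against about -170° at the outset and about 0° at the finish. At the top C2 and C1 straddle the carbonyl plane and lean toward O5. The group joined through C7-C3 turns as well. The dihedral angle C4-C7-C3-O5 reads -129° at the top, against about -120° at the outset and about 105° at the finish. OrbMol v2 stands in for ωB97M-V/def2-TZVPD.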